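Which bonds have to be made and broken when this alcohol meets this imine?

The step as drawn is `[CH3:8][OH:9].COC(=O)C[N:5]=[CH2:7]>>[CH2:8]=[O:9].COC(=O)C[NH:5][CH3:7]`. As drawn, from left to right, this step is an uncatalysed transfer of two hydrogens from an alcohol to an imine. H8-C7 forms and H9-N5 forms, while H8-C8 breaks and O9-H9 breaks. On the left, `[CH3:8][OH:9]` is methanol: C8 bears H8 and two other hydrogens, and O9 bears H9. Beside it, `[CH2:7]=[N:5]CC(=O)OC` is the imine, with C7 a methylene end doubly bonded to N5, and with N5 also bonded to a methylene carbon that carries the methyl ester group. On the right, `[CH2:8]=[O:9]` is formaldehyde: C8-O9 rises to a double bond, and C8 bears two hydrogens. Its partner, `[CH3:7][NH:5]CC(=O)OC`, is an amine: C7-N5 drops to a single bond, C7 is a methyl carbon bearing the former H8, and N5 bears the former H9 alongside its two carbons.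

The energies are electronic, in the gas phase; only the level of the energy changes: the geometries are those of B3LYP-D3(BJ)/def2-SVP; a reaction energy is the difference between the separate, relaxed molecules of the two sides. This step's reaction energy reads -8.3 kcal/mol at B3LYP-D3(BJ)/def2-SVP and -6.3 kcal/mol at ωB97M-V/def2-TZVP, a shift of +2.0 kcal/mol. Within the class, over 168 counted steps, the median shift is +1.7 kcal/mol, with eight of ten between +0.2 kcal/mol and +2.8 kcal/mol; among those counted, this step lies inside that span. For a further step in this class, the estimate of the reaction energy at ωB97M-V/def2-TZVP is the value at B3LYP-D3(BJ)/def2-SVP plus 1.7 kcal/mol, with a margin of 1.5 kcal/mol (how far the span above reaches from its median); the margin is on the shift between the two levels alone, not on how accurate either level is. On this step: -8.3 kcal/mol plus 1.7 kcal/mol gives -6.6 kcal/mol; the calculation at ωB97M-V/def2-TZVP has -6.3 kcal/mol; 0.3 kcal/mol apart, inside the margin.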